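`CC(=O)O[CH2:5][C:3]1([N+:4](=[O:6])[O-:1])CCCCC1`

A: Start with C3. It is a carbon of a six-membered ring, and it carries the nitro group through N4 and, next door, C5. C5 is a methylene carbon bearing the ester oxygen and H5. The step as drawn is `CC(=O)O[CH2:5][C:3]1([N+:4](=[O:6])[O-:1])CCCCC1>>CC(=O)O[CH:5]=[C:3]1CCCCC1.[N:4](=[O:6])[OH:1]`.

B: What kind of step is that?

A: As drawn, from left to right, this step is a five-centre loss of nitrous acid from a nitroalkane.

B: And bond by bond?

A: H5-O1 forms, H5-C5 breaks and C3-N4 breaks, while C5-C3 rises to a double bond. O1 is one of the two nitro oxygens, so H5 travels from C5 to an oxygen of the group that leaves C3.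

B: That leaves several questions open. Does H5 leave C5 at the pace it arrives on O1? How far has C3-N4 stretched at the saddle point? How do H5 and N4 stand relative to each other across C5-C3?

A: The optimised saddle point has lengths of 1.27 Å for H5-O1 and 1.35 Å for H5-C5 and 2.35 Å for C3-N4 at the transition state. The path begins with H5-C5 measuring 1.10 Å at the reactant end of the path and C3-N4 measuring 1.55 Å, and it ends with H5-O1 measuring 0.98 Å at the product end of the path. The saddle point also has an angle H5-C5-C3-N4 of 6° at the transition state.

B: How far has each bond come?

A: Charges are IAO charges and bond orders are Wiberg bond orders in the IAO basis, at B3LYP-D3(BJ)/def2-SVP. H5-O1 stands at 52% of its change in bond order at the transition state, and H5-C5 stands at 56% of its change in bond order. H5-C5 and H5-O1 are about equally far along at the transition state, and along the path H5-C5 and H5-O1 change together. For the third bond, C3-N4 stands at 79% of its change in bond order at the transition state. On average the three forming and breaking bonds stand at 62% of their change in bond order, and this is a late transition state. Along the path the bonds change in one stage.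

B: What has become of C5-C3 by then?

A: The saddle point has a bond order of 1.36 for C5-C3 at the transition state.

B: Which atoms change their charge as C3-N4 stretches?

A: N4 carries 0.54 e on N4 at the reactant end of the path and 0.25 e on N4 at the transition state. H5, in transit between carbon and oxygen, carries 0.16 e on H5 at the reactant end of the path and 0.28 e on H5 at the transition state.

B: Now the energy. How high is the barrier?

A: Unless the sentence names something else, read every energy as electronic energy at ωB97X-D/def2-TZVP on geometries from B3LYP-D3(BJ)/def2-SVP in the gas phase and every barrier as measured from the minimum at the reactant end of the path. In the calculation, one set of structures, the saddle point and the minima on both sides as optimised at B3LYP-D3(BJ)/def2-SVP, gives a barrier in electronic energy above the minimum at the reactant end of the path in the gas phase of 43.9 kcal/mol at B3LYP-D3(BJ)/def2-SVP, 52.4 kcal/mol at M06-2X/6-31G(d), 45.2 kcal/mol at PBE0-D3(BJ)/def2-TZVP, 47.0 kcal/mol at ωB97X-D/6-311+G(d,p) and 47.0 kcal/mol at ωB97X-D/def2-TZVP.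

B: Does a surrounding medium shift the barrier?

A: The barrier, counted from the reactant at its lowest located minimum, moves by 0.3 kcal/mol on the way from the gas phase into the SMD (solvation model based on density) continuum model of acetonitrile, at B3LYP-D3(BJ)/def2-SVP, in electronic energy: the two values count as about the same.

B: Where does the step end?

A: The step closes with a reaction energy of 17.9 kcal/mol between the minima at the two ends of the path, in electronic energy at ωB97X-D/def2-TZVP//B3LYP-D3(BJ)/def2-SVP in the gas phase.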